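Start at the reactant end of the path, with the two partners and every bond as drawn on the left: `C=C/[CH:4]=[N+:2](/C)[O-:1].CC(=O)N[C:6](C)=[CH2:5]>>C=C[C@H:4]1[N:2](C)[O:1][C@:6](C)(NC(C)=O)[CH2:5]1`. As drawn, from left to right, this step is a 1,3-dipolar cycloaddition of a nitrone to an alkene.

One partner has C4 double-bonded to N2. C4 also carries a vinyl group and one hydrogen. N2 carries a methyl group and O1, with a formal plus charge on N2 and a formal minus charge on O1. The other partner is an alkene: C5 is a methylene end, double-bonded to C6, and C6 carries a methyl group and an acetylamino group, attached through its nitrogen.

A synthetic chemist reads this by asking what gets made. Two bonds form: C4-C5 and O1-C6. C4-N2 drops to a single bond, and C5-C6 drops to a single bond. On the right-hand side, O1, N2, C4, C5 and C6 make a five-membered ring, and both formal charges are gone. The vinyl group stays on C4, the methyl and acetylamino groups stay on C6, and N2 keeps its methyl group. The double bond of the vinyl group is drawn alike on both sides, so the new ring leaves it alone as drawn. At the transition state the reacting atoms form a ring of five atoms, and the arrangement in the calculation is exo, with methyl as the reference group.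

Next comes the cost of getting there, and two conventions apply to all that follows. The setting, unless another is named: electronic energy, B3LYP-D3(BJ)/def2-SVP, the gas phase, with a barrier measured from the complex of the two partners. The bond orders are of Wiberg's kind, in the IAO basis.

Now watch the two atom pairs that have to meet, C4 with C5 and O1 with C6: 24% of the way along the stretch of the path in which the bonds change, the electronic energy at B3LYP-D3(BJ)/def2-SVP in the gas phase lies 16.7 kcal/mol above the complex of the two partners; C4-C5 measures 2.38 Å (bond order 0.17), O1-C6 measures 2.35 Å (0.13).

Where does the transition state lie? The transition state is reached at 47% of the stretch of the path in which the bonds change.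

How high is the pass at that place? The climb comes out as a barrier of 21.8 kcal/mol above the complex of the two partners, in electronic energy at B3LYP-D3(BJ)/def2-SVP in the gas phase. Next to it stands a barrier of 23.8 kcal/mol above the complex of the two partners, in electronic energy at ωB97M-V/def2-TZVP//B3LYP-D3(BJ)/def2-SVP in the gas phase.

How far have the forming bonds changed at the transition state? At the transition state the two forming bonds stand, on average, at 41% of their change in bond order; under 40% counts as early and over 60% as late, so it is central; the per cent of the stretch measures something else, the place on the way. The path runs in one stage.

Past the transition state the atoms to watch are still C4, C5, O1 and C6. 51% of the way along the stretch of the path in which the bonds change, the electronic energy at B3LYP-D3(BJ)/def2-SVP in the gas phase lies 21.6 kcal/mol above the complex of the two partners; C4-C5 measures 2.04 Å (bond order 0.52), O1-C6 measures 2.11 Å (0.35).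

From the point at 51% of that stretch the energy has 30.3 kcal/mol yet to fall to the minimum at the product end of the path. For the step as a whole, the calculation finds a reaction energy that comes to -8.7 kcal/mol between the minima at the two ends of the path, in electronic energy at B3LYP-D3(BJ)/def2-SVP in the gas phase. For steps much like this one the more reliable ωB97M-V/def2-TZVP puts the reaction energy about 9 kcal/mol lower than B3LYP-D3(BJ)/def2-SVP does, which would make it about -18 kcal/mol for this step.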